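What has to change in the bonds of `O=[c:1]1[o:2][c:5](-c2ccc(-c3cccc(Cl)c3)s2)[n:9][s:3]1>>O=[C:1]=[O:2].Clc1cccc(-c2ccc([C:5]#[N+:9][S-:3])s2)c1`, and what barrier does the calculation give for this step?

As drawn, from left to right, this step is a loss of carbon dioxide from a 1,3,4-oxathiazol-2-one to a nitrile sulfide.

The bonds that must break are C5-O2 and S3-C1, and no pair of atoms that is unbonded in the reactant becomes bonded. The step has one reactant and two products. The reactant `O=[c:1]1[o:2][c:5](-c2ccc(-c3cccc(Cl)c3)s2)[n:9][s:3]1` holds three rings in a chain, two of them five-membered and one six-membered, and it carries no formal charges as drawn. The heterocycle at one end contains, in order around the ring, C1, O2, C5, N9 and S3. C1 is the carbonyl carbon: it bears an exocyclic oxygen and is bonded to O2 and S3. C5 lies between O2 and N9, and its substituent outside the ring is a thiophene, joined through the carbon next to the thiophene sulfur. The other carbon next to that sulfur carries a phenyl ring with a chlorine at the meta position. N9 and S3 bear no substituents. The thiophene and the phenyl ring hold none of the labelled atoms and are drawn unchanged on both sides of the arrow.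

One product, `O=[C:1]=[O:2]`, is made of C1, O2 and the exocyclic oxygen, and in it C1-O2 rises to a double bond. The other product, `[S-:3][N+:9]#[C:5]c1ccc(-c2cccc(Cl)c2)s1`, is an open chain of C5, N9 and S3: C5-N9 is drawn as a triple bond, N9 bears a formal positive charge, and S3, now terminal, bears a formal negative charge.

On geometries from B3LYP-D3(BJ)/def2-SVP throughout: electronic energies in the gas phase, with barriers from the reactant at its lowest located minimum. From B3LYP-D3(BJ)/def2-SVP to B3LYP-D3(BJ)/def2-TZVP this step's barrier goes from 34.0 kcal/mol to 33.6 kcal/mol: by -0.4 kcal/mol. That move has a median of -0.6 kcal/mol in its class (97 steps computed alike) and runs from -0.8 kcal/mol to -0.3 kcal/mol in eight of ten: this step lies inside that span. For a next step of this class computed alike: add the class's median to the barrier at B3LYP-D3(BJ)/def2-SVP and allow for 0.3 kcal/mol: so near the sum came to the barrier at B3LYP-D3(BJ)/def2-TZVP in eight of ten or more of these steps. For this step too the sum came within the allowance: 33.4 kcal/mol, 0.2 kcal/mol from its barrier at B3LYP-D3(BJ)/def2-TZVP. B3LYP-D3(BJ)/def2-TZVP puts this step's barrier too low: on the same geometries ωB97M-V/def2-TZVP gives 42.3 kcal/mol.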